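`N#CC[N:8]=[N+:6]=[N-:5].COC[C:3]#[C:9]C`

Both reactions start from the same azide, `N#CC[N:8]=[N+:6]=[N-:5]`, and both use an alkyne with a methyl group on one end of its triple bond. That methyl group stands on C9. The azide adds across the triple bond through its two outer nitrogens: N8, which carries the cyanomethyl group, and the terminal N5. N8-C3 forms, and N5-C9 forms. The product in both cases is a five-membered ring of two carbons and three nitrogens.

One thing differs: the group on C3. In `C[C:9]#[C:3]COC` that group is methoxymethyl, and in `C[C:9]#[C:3]CC` it is ethyl. Both groups reach C3 through a methylene carbon. Beyond that carbon, one has a methoxy group and the other a methyl group. C3 gains a bond in this step, and the change therefore sits next to a reacting atom, attached to it through that methylene carbon.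

What does this change do to the barrier? Energies are given in electronic energy at ωB97M-V/def2-TZVP//B3LYP-D3(BJ)/def2-SVP in the gas phase, unless something else is named, and a barrier is counted from the complex of the two partners. From the ethyl member to the methoxymethyl member the barrier in electronic energy above the complex of the two partners at ωB97M-V/def2-TZVP//B3LYP-D3(BJ)/def2-SVP in the gas phase goes up by 1.7 kcal/mol, from 23.2 kcal/mol to 24.9 kcal/mol.

What happens at the transition state? Start at the carbon that carries the group, and ask how long the forming bond to N8 is in each member. N8-C3 at the transition state of the methoxymethyl member, 2.21 Å, is shorter than that bond at the transition state of the ethyl member, 2.26 Å.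

Now the other end of the alkyne, where C9 carries the same methyl group in both reactions. How long is the bond from there to N5? N5-C9 at the transition state of the methoxymethyl member, 2.20 Å, is longer than that bond at the transition state of the ethyl member, 2.16 Å.

How do the two distances compare within each structure? N8-C3 at the transition state of the methoxymethyl member, 2.21 Å, and N5-C9, 2.20 Å, are about the same, while N5-C9 at the transition state of the ethyl member, 2.16 Å, is shorter than N8-C3, 2.26 Å.

Distances alone leave open how much of each bond exists at that point, and the bond orders speak to this. For what follows, the bond orders are of Wiberg's kind, in the IAO basis, at B3LYP-D3(BJ)/def2-SVP. How far have the new bonds come? The mean share of their change in bond order that the two forming bonds have made at the transition state of the ethyl member, 21%, and that at the transition state of the methoxymethyl member, 21%, are about the same.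

Does one bond run ahead of the other? At the transition state of the methoxymethyl member, N5-C9 and N8-C3 are about equally far along, and at the transition state of the ethyl member, N5-C9 and N8-C3 are about equally far along. How evenly do the two change? The calculation finds a synchronicity of 0.98 at the transition state of the methoxymethyl member and a synchronicity of 0.93 at the transition state of the ethyl member.

Where on the path does the saddle point stand? The transition state is early in both members.

Where does the step end? In both reactions it ends at the closed ring. The reaction energy in electronic energy between the minima at the two ends of the path at ωB97M-V/def2-TZVP//B3LYP-D3(BJ)/def2-SVP in the gas phase for the ethyl member, -68.6 kcal/mol, is lower than that for the methoxymethyl member, -67.3 kcal/mol.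

The method that supplied the geometries comes with its own pair of barriers, for the reader to set beside the first pair. Computed there is a barrier of 19.2 kcal/mol in electronic energy above the complex of the two partners at B3LYP-D3(BJ)/def2-SVP in the gas phase for the ethyl member. Beside it stands a barrier of 21.9 kcal/mol in electronic energy above the complex of the two partners at B3LYP-D3(BJ)/def2-SVP in the gas phase for the methoxymethyl member.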